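The starting material `[H]/[N:5]=[C:8](\N)[C:7]1(C)[N:1]=[CH:6]1` carries two groups on the saturated ring carbon C7 of a three-membered ring made of C7, N1 and C6: a methyl group and an amidine carbon, C8. C8 in turn bears an amino group and the imine nitrogen N5, which holds one hydrogen. Within the small ring, C6 is the carbon with a hydrogen and is drawn with a double bond to N1. The product `C[c:7]1[n:1][cH:6][nH:5][c:8]1N` is a five-membered ring in which N5, C8, C7, N1 and C6 follow one another, with the methyl group still on C7 and the amino group still on C8.

Reading the two drawings against each other gives the bookkeeping. N5-C6 forms, and this closes the new ring. C7-C6 breaks, and with it the small ring opens. The remaining four bonds between the labelled atoms stay in place while their bonding is redistributed around the ring. The whole change is written as `[H]/[N:5]=[C:8](\N)[C:7]1(C)[N:1]=[CH:6]1>>C[c:7]1[n:1][cH:6][nH:5][c:8]1N`.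

The saddle point for this step, and the minima on either side of it, were optimised at B3LYP-D3(BJ)/def2-SVP in the gas phase; each further level enters as a single point on those structures. Two questions are then open. How high is the barrier for opening one ring and closing another in the same step? And by how much does that number differ among the levels applied to this saddle point?

A convention is needed at this point: unless something else is named, an energy here is an electronic energy at B3LYP-D3(BJ)/def2-SVP in the gas phase, and a barrier is counted from the minimum at the reactant end of the path.

The shifts are taken before the absolute values, beginning with the level that keeps the same basis set. For that level, in electronic energy in the gas phase, the change from B3LYP-D3(BJ)/def2-SVP to B3LYP/def2-SVP//B3LYP-D3(BJ)/def2-SVP moves the barrier, counted from the minimum at the reactant end of the path, by 0.8 kcal/mol, which counts as about the same. Two levels with another basis set come next. In electronic energy in the gas phase, the change from B3LYP-D3(BJ)/def2-SVP to M06-2X/def2-TZVP//B3LYP-D3(BJ)/def2-SVP lowers the barrier, counted from the minimum at the reactant end of the path, by 1.1 kcal/mol. In electronic energy in the gas phase, the change from B3LYP-D3(BJ)/def2-SVP to ωB97M-V/def2-TZVP//B3LYP-D3(BJ)/def2-SVP lowers the barrier, counted from the minimum at the reactant end of the path, by 1.2 kcal/mol.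

With the shifts stated, the barriers themselves can be set side by side in the same sequence of levels: keeping the structures of the saddle point and of the minima on both sides as B3LYP-D3(BJ)/def2-SVP gave them, the barrier in electronic energy above the minimum at the reactant end of the path in the gas phase is 53.3 kcal/mol at B3LYP-D3(BJ)/def2-SVP, 52.5 kcal/mol at B3LYP/def2-SVP, 52.2 kcal/mol at M06-2X/def2-TZVP and 52.1 kcal/mol at ωB97M-V/def2-TZVP.

The energy change between the two ends of the path is a separate matter. At the geometry's own level the calculation yields a -51.4 kcal/mol reaction energy in electronic energy between the minima at the two ends of the path at B3LYP-D3(BJ)/def2-SVP in the gas phase. The second level of the sequence returns a -51.8 kcal/mol reaction energy in electronic energy between the minima at the two ends of the path at B3LYP/def2-SVP//B3LYP-D3(BJ)/def2-SVP in the gas phase. Next stands a -47.5 kcal/mol reaction energy in electronic energy between the minima at the two ends of the path at M06-2X/def2-TZVP//B3LYP-D3(BJ)/def2-SVP in the gas phase. The sequence closes with a -47.7 kcal/mol reaction energy in electronic energy between the minima at the two ends of the path at ωB97M-V/def2-TZVP//B3LYP-D3(BJ)/def2-SVP in the gas phase.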